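How far along its path does the saddle point of the step `c1ccc(Oc2cc[n:7][c:2]([N:8]=[N+:3]=[N-:1])c2)cc1>>c1ccc(Oc2cc[n:7]3[n:1][n:3][n:8][c:2]3c2)cc1` lie, and where does that put the step among its like?

N7-N1 is the bond to be made: N7 is the ring nitrogen of the reactant, and N1 is the terminal nitrogen of its azide group. No bond has to be broken outright. C2-N8, a single bond in the reactant as drawn, gains double-bond character. N3-N1, drawn as a double bond between the central and the terminal nitrogen of the azide group, goes down in bond order and stays in place as a bond of the product, as does N8-N3, the azide group's other double bond as drawn. The reactant is one molecule, and the product is an isomer of it, with the same atoms in a new connection. Read along the chain N7, C2, N8, N3, N1: its two ends are N7 and N1, so the new bond N7-N1 closes a ring. The drawn product has a five-membered ring of four nitrogens and one carbon, and this ring shares an edge with the six-membered ring.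

As drawn, from left to right, this step is an azide-tetrazole ring closure.

Now the surroundings of the reacting atoms. In the reactant, N7 carries neither hydrogen nor substituent, and its two ring neighbours are C2 and a ring carbon bearing a hydrogen. C2 bears the azide group through N8, and its other ring neighbour is also a carbon with a hydrogen. That carbon is joined in turn to the ring carbon that holds the phenoxy group, so the phenoxy oxygen stands on the ring position opposite N7, two ring bonds away from C2. The phenyl ring of that group carries no further substituent. N8, N3 and N1 carry no hydrogen; as drawn, N3 has the formal positive charge and N1 the formal negative charge. The product as drawn has no formal charges. In it, N7 is bonded to three ring atoms, namely C2, N1 and the ring carbon with its hydrogen, and the phenoxy group stays on its carbon.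

How far a bond has come means the share that it has made of its change in Wiberg bond order between the path's two ends; energies are electronic, at B3LYP-D3(BJ)/def2-SVP, in the gas phase, counted from the minimum at the reactant end of the path. 20.4 kcal/mol up to the saddle point, +1.8 kcal/mol from end to end of the path. At the saddle point N7-N1 measures 1.99 Å (bond order 0.44). At the saddle point the forming bond has come 37% of its way; its class, 382 steps computed alike, has a median of 36%, with eight of ten from 23% to 39%: this step lies inside that span. These steps split at their median reaction energy, +0.9 kcal/mol: the half with the lower reaction energies has its saddle points at a median of 25%, the other half at 38%: in this class the bonds have come less far at the saddle points of the steps with the lower reaction energies; this step is of the half with the higher reaction energies. Three classes computed alike, in the order of their median reaction energies, each with that median and with the median of how far the bonds have come at its saddle points: 166 steps of the kind an intramolecular Diels-Alder reaction: -36.3 kcal/mol, 35%; 415 steps of the kind a 1,3-dipolar cycloaddition of a nitrone to an alkene: -20.9 kcal/mol, 39%; this step's own class, 382 steps: +0.9 kcal/mol, 36%. A next step of this step's class has 13 points to allow for around the class's median: eight of ten or more of its steps keep within that; less far the lower that next step's reaction energy. This step's reaction energy is better taken from ωB97M-V/def2-TZVP, which on the same geometries gives -3.9 kcal/mol. In electronic energy the step is therefore downhill, not uphill. At ωB97M-V/def2-TZVP the median reaction energy for this step's class would be about -5 kcal/mol in place of +0.9 kcal/mol, so over half of the steps counted for it are downhill, not uphill.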